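The bonds to make in `C[C:2]1=[CH:7]CC[CH:3]=[CH:8]1.NC(=O)[CH:6]=[CH2:4]>>C[C:2]1=[CH:8][C@@H:3]2CC[C@H:7]1[CH2:4][C@@H:6]2C(N)=O` are C7-C4 and C3-C6. Look at the ring on the left. C2 carries the methyl group and is double-bonded to C7, C3 is double-bonded to C8, and a single bond joins C8 to C2. The partner has its double bond between C4, a methylene end, and C6, which carries the carbamoyl group. So C4 has to reach C7, and C6 has to reach C3. Nothing drawn is broken outright: C7-C2, C8-C3 and C4-C6 drop to single bonds, and C2-C8 rises to a double bond. The starting ring of six carbons stays in the product, now bridged from C7 to C3 by C4 and C6, with the methyl group on C2 and a double bond at C2-C8.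

The step drawn here, read from left to right, is a Diels-Alder reaction.

The saddle point and the minima on both sides were optimised at B3LYP-D3(BJ)/def2-SVP, in the gas phase. At the saddle point the reacting atoms form a ring of six atoms, and the arrangement is endo, with the carbamoyl group as the reference, and that group's carbonyl is s-cis to the C4-C6 double bond. Every other level below is a single point on those optimised structures.

When someone quotes me a barrier, the first thing I look for is the level beside the figure. How high is the climb to this saddle point, what is the energy of the whole step, and how far do those figures differ from level to level?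

Energies are given in electronic energy at B3LYP-D3(BJ)/def2-SVP in the gas phase and a barrier is counted from the separated molecules, unless something else is named. The calculation finds a barrier of 9.4 kcal/mol above the separated molecules, in electronic energy at B3LYP-D3(BJ)/def2-SVP in the gas phase. For the whole step it has a reaction energy of -38.2 kcal/mol between the separate, relaxed molecules of the two sides, in electronic energy at B3LYP-D3(BJ)/def2-SVP in the gas phase.

Now the same structures with a different name on the level. What does B3LYP/6-31G(d) make of them? The saddle point carries a barrier of 21.1 kcal/mol above the separated molecules, in electronic energy at B3LYP/6-31G(d)//B3LYP-D3(BJ)/def2-SVP in the gas phase. The step comes out with a reaction energy of -28.1 kcal/mol between the separate, relaxed molecules of the two sides, in electronic energy at B3LYP/6-31G(d)//B3LYP-D3(BJ)/def2-SVP in the gas phase. Set against B3LYP-D3(BJ)/def2-SVP, B3LYP/6-31G(d)//B3LYP-D3(BJ)/def2-SVP raises the barrier, counted from the separated molecules, by 11.7 kcal/mol; both barriers are in electronic energy in the gas phase.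

Next functional, next basis set: what does M06-2X/def2-TZVP say? Here the saddle point carries a barrier of 16.0 kcal/mol above the separated molecules, in electronic energy at M06-2X/def2-TZVP//B3LYP-D3(BJ)/def2-SVP in the gas phase. The step has a reaction energy of -36.2 kcal/mol between the separate, relaxed molecules of the two sides, in electronic energy at M06-2X/def2-TZVP//B3LYP-D3(BJ)/def2-SVP in the gas phase. Set against B3LYP-D3(BJ)/def2-SVP, M06-2X/def2-TZVP//B3LYP-D3(BJ)/def2-SVP raises the barrier, counted from the separated molecules, by 6.6 kcal/mol; both barriers are in electronic energy in the gas phase.

That leaves ωB97X-D/6-311+G(d,p), and the same two questions for it. The saddle point now carries a barrier of 16.6 kcal/mol above the separated molecules, in electronic energy at ωB97X-D/6-311+G(d,p)//B3LYP-D3(BJ)/def2-SVP in the gas phase. The step stands at a reaction energy of -39.5 kcal/mol between the separate, relaxed molecules of the two sides, in electronic energy at ωB97X-D/6-311+G(d,p)//B3LYP-D3(BJ)/def2-SVP in the gas phase. Set against B3LYP-D3(BJ)/def2-SVP, ωB97X-D/6-311+G(d,p)//B3LYP-D3(BJ)/def2-SVP raises the barrier, counted from the separated molecules, by 7.2 kcal/mol; both barriers are in electronic energy in the gas phase.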